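How far has the hydrogen on silicon travelled toward carbon when this step passes its saddle point?

The step as drawn: `C[O:3][C:1]Cl.COc1ccccc1[SiH3:5]>>COc1ccccc1[SiH2:5][C@@H:1](Cl)[O:3]C`.

As drawn, from left to right, this step is an insertion of a singlet carbene into the Si-H bond of a hydrosilane.

Partner A is `C[O:3][C:1]Cl`, which bears C1 and O3, and partner B is `COc1ccccc1[SiH3:5]`, which bears H5 and Si5.

Read the structures. In partner A, C1 has just two neighbours, O3 and a chlorine, and O3 carries a methyl group. In partner B, Si5 bears three hydrogens and sits on a benzene ring, with a methoxy group on the neighbouring ring carbon. Two bonds form at C1, namely C1-Si5 and C1-H5, and Si5-H5 breaks. C1 ends up with four neighbours: Si5, the former H5, O3 and the chlorine. Si5 keeps its ring and its two other hydrogens. The bond between O3 and C1 is drawn single on both sides.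

Open questions for later me: does anything lie between the two ends of this path? Which of the three bonds has come furthest at the saddle point? Which partner hands over charge? What does it cost to bend each partner into shape?

Start with the path itself: the path runs in one stage. The optimised saddle point has lengths of 2.08 Å for C1-Si5 and 1.75 Å for C1-H5 and 1.59 Å for Si5-H5 at the transition state. For comparison, the bond that breaks starts out with Si5-H5 measuring 1.49 Å at the reactant end of the path. The motion across the saddle point comes with a single imaginary frequency of 470i cm-1, and of the stretching of the three forming and breaking bonds in the imaginary mode, C1-H5 makes up 82%.

Now for how far each bond has come. The bond orders are of Wiberg's kind, in the IAO basis and the charges are IAO charges, at B3LYP-D3(BJ)/def2-SVP. At the saddle point the three bonds stand at C1-Si5 with a bond order of 0.50 at the transition state, C1-H5 with a bond order of 0.33 and Si5-H5 with a bond order of 0.57. The drawn single bond beside them comes out with O3-C1 with a bond order of 1.31.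

Set against each bond's own end point, C1-Si5 has covered 58% of the way to its product bond order; C1-H5 has covered 36% of the way to its product bond order; Si5-H5 has covered 40% of the way to its product bond order. Ranking them: at the transition state, C1-H5 is less advanced than C1-Si5, and at the transition state, C1-Si5 is further along than Si5-H5, while at the transition state, Si5-H5 and C1-H5 are about equally far along. Over the whole set, the three forming and breaking bonds have made 45% of their change in bond order on average at the transition state, and the transition state is central.

Which way does the charge go? Partner A has taken up 0.08 e of charge at the transition state, and partner B has given up 0.08 e of charge at the transition state. Looking at the silicon atom alone, the path has 0.62 e on Si5 at the reactant end of the path and then 0.75 e on Si5 at the transition state.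

On to the energies. The setting, unless another is named: free energy (harmonic, 1 atm), ωB97M-V/def2-TZVP//B3LYP-D3(BJ)/def2-SVP, the gas phase, with a barrier measured from the complex of the two partners. How high is the climb? The calculation gives a barrier of 16.2 kcal/mol in free energy (harmonic, 1 atm) above the complex of the two partners at ωB97M-V/def2-TZVP//B3LYP-D3(BJ)/def2-SVP in the gas phase.

And the bending cost? Split into its parts on the electronic surface, the 4.8 kcal/mol of electronic energy to distort partner A, the 9.5 kcal/mol of electronic energy to distort partner B and the electronic interaction energy of -7.5 kcal/mol between them add up to the barrier of 6.8 kcal/mol in electronic energy above the separated molecules at B3LYP-D3(BJ)/def2-SVP in the gas phase. Between the two partners, the electronic distortion energy of partner B at B3LYP-D3(BJ)/def2-SVP in the gas phase, 9.5 kcal/mol, is larger than that of partner A, 4.8 kcal/mol.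

Last question: where does the step end? The path closes with a -50.3 kcal/mol reaction energy in free energy (harmonic, 1 atm) between the minima at the two ends of the path at ωB97M-V/def2-TZVP//B3LYP-D3(BJ)/def2-SVP in the gas phase.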